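Bonds to make and break, straight off `CC[C:8](C)=[C:5]=O.[CH2:6]=[O:3]>>CC[C@:8]1(C)[C:5](=O)[O:3][CH2:6]1`: C8-C6 forms, C5-O3 forms, C8-C5 drops to a single bond, and C6-O3 drops to a single bond.

The step drawn here, read from left to right, is a [2+2] cycloaddition of a ketene with a carbonyl compound to a beta-lactone.

Who is who, for later. The ketene is `CC[C:8](C)=[C:5]=O`. Its two cumulated double bonds run from C8 to C5 and from C5 to the oxygen that has no label. C5 holds just those two neighbours, C8 and that oxygen, and carries no hydrogen and no alkyl group. C8 is the substituted end: it carries an ethyl group and a methyl group, and no hydrogen. The second partner is formaldehyde, `[CH2:6]=[O:3]`. C6 is a methylene end with two hydrogens, double-bonded to O3, and O3 has no other neighbour.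

Now the connections. The carbon of formaldehyde goes onto the alkyl-bearing carbon of the ketene, so C6 ends up bonded to C8. The oxygen of formaldehyde goes onto the central carbon of the ketene, so O3 ends up bonded to C5. Keep this pairing straight, as it is easy to swap when redrawing.

The product is `CC[C@:8]1(C)[C:5](=O)[O:3][CH2:6]1`. Walking round it by labels: C8 to C5, C5 to O3, O3 to C6, and C6 back to C8. Counting round the drawn product gives a four-membered ring of three carbons and one oxygen.

What each reacting atom bears in the product: C5 keeps the unlabelled oxygen as its carbonyl oxygen, and with O3 as the ring oxygen this makes C5 the carbonyl carbon of a cyclic ester. C8 now has four carbon neighbours, namely the ethyl group, the methyl group, C5 and C6, and it is drawn as a stereocentre with one defined configuration. C6 is still a methylene group, now between C8 and O3.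

Bookkeeping: two new bonds, and every atom of both partners stays in the one product. No hydrogen moves. C8-C5 and C6-O3 both stay in the product as ring single bonds, so nothing breaks outright.

Energies are electronic, at B3LYP-D3(BJ)/def2-SVP in the gas phase, counted from the complex of the two partners; how far a bond has come means the share made of its change in Wiberg bond order between the path's two ends.

The barrier comes to 26.9 kcal/mol, the reaction energy to -33.4 kcal/mol.

At the saddle point C8-C6 measures 2.17 Å (bond order 0.36) and C5-O3 measures 1.98 Å (bond order 0.30).

On the mean the two forming bonds have come 31% of their way at the saddle point; the 342 steps of its class computed alike show a median of 34%, eight of ten between 29% and 41%: this step lies inside that span.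

Up to a reaction energy of -30.7 kcal/mol, their median, these steps make up the more downhill half, with saddle points at a median of 32%; the other half at 36%: in this class the two halves do not part clearly; this step is of the more downhill half.

Its class beside two others computed alike, in the order of their median reaction energies; each gives that median and the median of how far the bonds have come at the saddle points: 165 steps of the kind a Curtius rearrangement: -47.7 kcal/mol, 35%; this step's own class, 342 steps: -30.7 kcal/mol, 34%; 32 steps of the kind a [2+2] cycloreversion of a cyclobutanone to a ketene and an alkene: +22.7 kcal/mol, 52%. At the more reliable ωB97M-V/def2-TZVP the median reaction energy for the Curtius rearrangement would be about -56 kcal/mol in place of -47.7 kcal/mol.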